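`O=[N+]([O-])c1cccc([C@H:6]2[CH:1]=[CH:8][CH2:9][S@:3](=O)[O:7]2)c1>>O=[N+]([O-])c1cccc(/[CH:6]=[CH:1]/[CH:8]=[CH2:9])c1.O=[S:3]=[O:7]`

`O=[S@:3]1[CH2:9][CH:8]=[CH:1][C@H:6](C(F)(F)F)[O:7]1>>O=[S:3]=[O:7].FC(F)(F)/[CH:6]=[CH:1]/[CH:8]=[CH2:9]`

As drawn, from left to right, either reaction is a retro-hetero-Diels-Alder loss of sulfur dioxide from a sultine to a diene.

Same in both: a six-membered sultine ring, read round as C6, C1, C8, C9, S3, O7. C1 and C8 carry the ring's carbon-carbon double bond, C9 is a methylene, and S3 is the sulfur with its exocyclic oxygen, bonded to C9 and to the ring oxygen O7. O7 is bonded to C6, and C6 carries one hydrogen and the group. Two ring bonds break, C9-S3 and C6-O7, the same pair in both members. Nothing new joins atoms that were apart: the rest is bond order among neighbours. C8-C1 drops to a single bond, C9-C8 rises to a double bond, C1-C6 rises to a double bond, and O7-S3 rises to a double bond.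

The one change is the group on C6. In the 3-nitrophenyl member it is a benzene ring attached through one carbon, with a nitro group meta to that carbon. In the trifluoromethyl member it is a carbon with three fluorines. Either way the group sits directly on C6, an atom with a bond breaking, and it stays on C6 through to the product. Products: sulfur dioxide, made of S3, O7 and the exocyclic oxygen, and an open four-carbon diene running from C6 to C9, with a methylene end at C9 and the group at the C6 end, the C1-C6 double bond drawn trans.

Either member's barrier starts from the reactant at its lowest located minimum; a gap is called only where it is larger than 1.0 kcal/mol; all barriers here come from one level, B3LYP-D3(BJ)/def2-SVP, in the gas phase; both kinds of energy rest on the geometries computed at B3LYP-D3(BJ)/def2-SVP, and the harmonic frequencies are computed there too; zero-point-corrected means that the zero-point energy of the harmonic vibrations is added to the electronic energy.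

In electronic energy, the 3-nitrophenyl member has a barrier of 15.9 kcal/mol and the trifluoromethyl member one of 22.6 kcal/mol: the two lie 6.7 kcal/mol apart, and the 3-nitrophenyl member has the lower barrier.

For the 3-nitrophenyl member the barrier in the zero-point-corrected energy is 14.6 kcal/mol, for the trifluoromethyl member it is 20.7 kcal/mol; between the two lies a gap of 6.1 kcal/mol, the 3-nitrophenyl member being the lower.

From electronic energy to the zero-point-corrected energy the 3-nitrophenyl member's barrier moves by -1.3 kcal/mol and the trifluoromethyl member's by -1.9 kcal/mol; taken as the trifluoromethyl member's barrier less the 3-nitrophenyl member's, the gap is +6.7 kcal/mol in electronic energy and +6.1 kcal/mol in the zero-point-corrected energy, a move of 0.6 kcal/mol.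

Across 289 counted pairs of 249 reactions in this class, a gap moves by 0.1 kcal/mol in the median where a barrier moves by 1.7 kcal/mol (sizes alone), and by 0.2 kcal/mol or less in eight pairs of ten; of the 148 pairs whose gap is called in electronic energy, the order in the zero-point-corrected energy is the same in 146, the reverse in none and too close to call in 2; this pair is one of those counted.

With a further pair of the class in view, the gap in the zero-point-corrected energy is estimated as the gap in electronic energy, plus or minus 0.2 kcal/mol in eight cases of ten; the barriers themselves move at least twice as far: 1.7 kcal/mol in the median against 0.1 kcal/mol; these numbers are on the change of the kind of energy alone, not on how true the harmonic treatment is.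

For this pair the gap's move is 0.6 kcal/mol: beyond the 0.2 kcal/mol that covers eight cases of ten; the pair's order holds: the 3-nitrophenyl member has the lower barrier in electronic energy and in the zero-point-corrected energy.

How often such an estimate holds was counted on some computed cases of the class; for further cases it may hold less often.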